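Look at the two bridgehead carbons of `C[C@@:2]12C[C@@](C)(C3CC3)[C@@H:9]([CH:6]=[N:3]1)[N:8]=[N:7]2`. C2 carries a methyl group, and its ring neighbours are N3, N7 and a methylene carbon. C9 carries a hydrogen, and its ring neighbours are C6, N8 and a quaternary carbon. That quaternary carbon carries a methyl group and a cyclopropyl group, and the methylene carbon links it to C2. Three bridges of two atoms each run between C2 and C9. One is N3 and C6, joined by a double bond, with a hydrogen on C6. One is N7 and N8, also joined by a double bond. The third is the methylene carbon with the quaternary carbon.

Written out, the reaction is `C[C@@]1(C2CC2)C[C@:2]2(C)[N:3]=[CH:6][C@H:9]1[N:8]=[N:7]2>>C[C@@]1(C2CC2)C[C:2](C)=[N:3][CH:6]=[CH:9]1.[N:8]#[N:7]`. C2-N7 and N8-C9 break, and the bridge of two nitrogens leaves as dinitrogen, `[N:8]#[N:7]`. N7-N8 rises to a triple bond in the same step. In the ring that remains, C2-N3 rises to a double bond, C9-C6 rises to a double bond and C6-N3 drops to a single bond.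

The organic product is `C[C:2]1=[N:3][CH:6]=[CH:9][C@](C)(C2CC2)C1`, with a six-membered ring of one nitrogen and five carbons. Go round that ring from C2: a double bond to N3, a single bond to C6, a double bond to C9, then the quaternary carbon, then the methylene carbon and back to C2. The methyl group stays on C2, which now sits in the double bond to N3. C6 and C9 each keep their hydrogen. The quaternary carbon keeps its methyl and cyclopropyl groups and stands next to C9, and the cyclopropyl ring comes through intact.

As drawn, this reaction is a retro-Diels-Alder loss of dinitrogen from the bicyclic adduct of an azine and an alkene; a card of that class is counted over 40 such reactions that we have computed ourselves, each with a path that joins its two ends; all of them start from the adduct of a 1,2,4-triazine and a 1,1-disubstituted alkene. At ωB97M-V/def2-TZVP//B3LYP-D3(BJ)/def2-SVP in the gas phase, all energies are electronic; a barrier counts from the minimum at the reactant end of the path. Eight of ten barriers of the card lie between 9.3 kcal/mol and 11.2 kcal/mol; the median is 10.2 kcal/mol. How far such an estimate carries, the members show: left out in turn and given the median of the others, they are missed by 0.7 kcal/mol on the mean; for 100% of them the estimate lies within two kcal/mol. For this reaction the estimate, the median of the other members, is 10.3 kcal/mol. The calculation gives a barrier of 9.9 kcal/mol. Against the card's middle eight tenths this barrier lies inside the span. The estimate came out 0.4 kcal/mol too high, a miss about as large as the card's mean error of 0.7 kcal/mol. At the saddle point, C2-N7 measures 1.80 Å to 1.87 Å in eight of ten of the card's reactions, 1.82 Å by the card's estimate and 1.80 Å in the calculation; N8-C9 measures 1.77 Å to 1.84 Å in eight of ten of the card's reactions, 1.82 Å by the card's estimate and 1.84 Å in the calculation. The saddle point is early, judged by how far the bond changes have come.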